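I have to make two bonds in `C[C:8]#[N+:6][O-:1].CCS(=O)(=O)[C:4]#[N:3]>>CCS(=O)(=O)[c:4]1[o:1][n:6][c:8](C)[n:3]1`: C8-N3 and O1-C4. I start with the left partner, `C[C:8]#[N+:6][O-:1]`. C8 carries a methyl group and is triple-bonded to N6. N6 bears the positive charge. O1 is bonded to N6 and bears the negative charge. So the two ends of this chain are C8 and O1.

Now the right partner, `CCS(=O)(=O)[C:4]#[N:3]`. C4 is triple-bonded to N3. C4 is also bonded to the sulfur of the ethylsulfonyl group. So the two ends here are C4 and N3. Both partners are open chains. I pair the ends as drawn: C8 goes to N3, and O1 goes to C4.

The product is `CCS(=O)(=O)[c:4]1[n:3][c:8](C)[n:6][o:1]1`. It holds a five-membered ring. I walk round it: O1, N6, C8, N3, C4, and back to O1. O1, N6 and C8 come from the left partner. N3 and C4 come from the right partner. The methyl group stays on C8, and the ethylsulfonyl group stays on C4. C8-N6 and N3-C4 are triple bonds on the left and ring bonds on the right.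

The step drawn here, read from left to right, is a 1,3-dipolar cycloaddition of a nitrile oxide to a nitrile.

Three things are open: where the transition state lies, how high the barrier stands, and how far the two forming bonds have come there. I will ask each when I reach it.

I fix my terms now. The level is B3LYP-D3(BJ)/def2-SVP in the gas phase and the energies are given in electronic energy, unless something else is named; a barrier is counted from the complex of the two partners. The bond orders are of Wiberg's kind, in the IAO basis and the charges are IAO charges.

I walk the path, and the atoms to watch are C8, N3, O1 and C4. 27% into the stretch of the path in which the bonds change, the electronic energy at B3LYP-D3(BJ)/def2-SVP in the gas phase stands at 14.1 kcal/mol above the complex of the two partners; C8-N3 is 2.15 Å long (bond order 0.22), O1-C4 is 2.23 Å long (0.19).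

Where does the transition state lie? The transition state comes at 33% of the stretch of the path in which the bonds change.

How high is the barrier? The computed profile has a barrier of 14.5 kcal/mol in electronic energy above the complex of the two partners at B3LYP-D3(BJ)/def2-SVP in the gas phase. Beside it stands a barrier of 16.5 kcal/mol in electronic energy above the complex of the two partners at ωB97M-V/def2-TZVP//B3LYP-D3(BJ)/def2-SVP in the gas phase.

How far have the two forming bonds come at the transition state? The two forming bonds have made 23% of their change in bond order at the transition state, on average: by that measure (under 40% early, over 60% late) it is early; where it lies on the way, in per cent of the stretch, is another measure.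

The path has a single stage.

I stay with C8-N3 and O1-C4 and go to the close of the stretch. 100% into the stretch of the path in which the bonds change, the electronic energy at B3LYP-D3(BJ)/def2-SVP in the gas phase stands at 40.1 kcal/mol below the complex of the two partners; C8-N3 is 1.41 Å long (bond order 1.17), O1-C4 is 1.42 Å long (1.06).

At 100% of that stretch the path is not yet at its end: the energy there lies 7.5 kcal/mol above the minimum at the product end of the path. The calculation gives a reaction energy of -47.6 kcal/mol in electronic energy between the minima at the two ends of the path at B3LYP-D3(BJ)/def2-SVP in the gas phase.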